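Which atoms of the two molecules are joined in this step, and what stands on them? In the azine `[cH:3]1[cH:1][n:4][n:11][cH:10][n:2]1`, a six-membered ring of three carbons and three nitrogens, C1 bears one hydrogen and has C3 and N4 as ring neighbours, while C10 bears one hydrogen and lies between N11 and N2. In the alkene `C[Si](C)(C)[C:6](C)=[CH2:9]`, C6 bears a methyl group and a trimethylsilyl group, and C9 is a methylene end. The product is `C[Si](C)(C)[C@@:6]1(C)[C@@H:1]2[CH:3]=[N:2][C@@H:10]([N:11]=[N:4]2)[CH2:9]1`. The step drawn here, read from left to right, is a Diels-Alder reaction of an azine with an alkene. C1 and C10 stand opposite each other in the azine ring, and these two carbons are the ones joined to the alkene. C1-C6 forms as a new bond, and C10-C9 forms as a new bond. No bond breaks as drawn. C6-C9 drops to a single bond. C1-N4, C3-C1, N11-C10 and C10-N2 each drop to a single bond. N4-N11 rises to a double bond, and C3-N2 rises to a double bond. The product is a bicycle with C1 and C10 as its bridgeheads, linked by three bridges of two atoms each: N4-N11, C3-N2 and C6-C9. In it, C6 carries no hydrogen, and C9 is a methylene group bonded to C6 and C10. By reaction energy is meant the difference between the separate, relaxed molecules of the two sides; all energies are electronic energies in the gas phase; one set of geometries, optimised at B3LYP-D3(BJ)/def2-SVP, serves both levels. From B3LYP-D3(BJ)/def2-SVP to B3LYP-D3(BJ)/def2-TZVP this step's reaction energy goes from -14.1 kcal/mol to -7.9 kcal/mol: the reaction energy shifts by +6.2 kcal/mol. Over 586 counted steps of this class, the median shift is +6.0 kcal/mol, with eight of ten between +5.1 kcal/mol and +7.5 kcal/mol; this step is among those counted and lies inside that span. For a further step in this class, the class's rule gives that step's reaction energy at B3LYP-D3(BJ)/def2-TZVP as the one at B3LYP-D3(BJ)/def2-SVP plus 6.0 kcal/mol; 1.5 kcal/mol is the margin, as far as that span reaches from the median; such a margin covers the move from one level to the other and says nothing of the error left at the second. This step by the rule: -14.1 kcal/mol plus 6.0 kcal/mol comes to -8.1 kcal/mol; at B3LYP-D3(BJ)/def2-TZVP the calculation gives -7.9 kcal/mol, 0.2 kcal/mol away, inside the margin. This step's reaction energy is better taken from ωB97M-V/def2-TZVP, which on the same geometries gives -17.3 kcal/mol.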